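Here is today's case, and keep it in front of you: `FC(F)(F)[C:3]#[N+:6][O-:8].O=C/[CH:4]=[CH:5]/C(F)(F)F>>O=C[C@H:4]1[O:8][N:6]=[C:3](C(F)(F)F)[C@@H:5]1C(F)(F)F`.

Read the groups off the drawing. In the left-hand molecule, a nitrile oxide, C3 carries a trifluoromethyl group and is triply bonded to N6, and N6 carries O8. N6 bears a formal positive charge and O8 a formal negative one. The second molecule has a double bond between C4 and C5, drawn trans. C4 carries a formyl group, C5 carries a trifluoromethyl group, and each of them carries one hydrogen as well.

Which atoms meet? Look at the product. You find C3 bonded to C5 and O8 bonded to C4, and that is one of two ways of joining the ends of the two molecules. Now see where the groups land: the trifluoromethyl groups stand on neighbouring ring atoms, C3 and C5, and the formyl group stands on C4, which is bonded to O8.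

What must change, then? Two bonds form, C3-C5 and O8-C4, in the same step. C3-N6 drops to a double bond. C5-C4 drops to a single bond. What of O8-N6? It is drawn single on both sides, and the formal charges on N6 and O8 are gone from the product as drawn. Count the atoms of the product's ring: C3, N6, O8, C4, C5, five in all, and the sequence closes back from C5 to C3.

And at the saddle point? The reacting atoms form a ring of five atoms there, and the formyl group is s-cis to the reacting C5-C4 double bond. How high is the barrier to reach it?

No structure was relaxed in a solvent: each number there rests on single points at the gas-phase geometries and is set against the gas phase; energies are electronic, at B3LYP-D3(BJ)/def2-SVP, the barrier counted from the complex of the two partners; 0.5 kcal/mol or less counts as about the same. The calculation gives this step a barrier of 10.8 kcal/mol in the gas phase. For acetonitrile, the conductor-like model raises the barrier by 0.1 kcal/mol; SMD raises it by 0.4 kcal/mol: both count as about the same as in the gas phase. For toluene, the conductor-like model raises the barrier by 0.1 kcal/mol; SMD raises it by 0.7 kcal/mol: the first counts as about the same as in the gas phase. Between the two solvents in the conductor-like model the barrier differs by 0.0 kcal/mol, which counts as about the same. By charge is meant the IAO charge. The labelled atoms are C3, N6 and O8 of the nitrile oxide and C4 and C5 of the double bond; at them C3-C5 and O8-C4 form, C3-N6 drops to a double bond and C5-C4 drops to a single bond. At the transition state the labelled atoms bear 0.16 e less charge, signs aside, than at the reactant end of the path. Take 100 steps computed alike whose labelled atoms bear over 0.10 e less charge, signs aside, at the transition state: acetonitrile in the conductor-like model lowers the barrier in 31 of them, leaves it about the same in 37 and raises it in 32; this step is among the 37 with about the same barrier; in SMD acetonitrile leaves this step's barrier about the same.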